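Bonds to make and break, read off the labels in `C[CH:2]=[N+:6]=[N-:4].C[C:5]([N+](=O)[O-])=[CH2:9]>>C[C@@H:2]1[N:6]=[N:4][C@:5](C)([N+](=O)[O-])[CH2:9]1`: C2-C9 and N4-C5 form, C2-N6 drops to a single bond, C9-C5 drops to a single bond, and no pair of bonded atoms separates. The step drawn here, read from left to right, is a 1,3-dipolar cycloaddition of a diazo compound to an alkene. Two molecules stand on the left. In the diazo compound `C[CH:2]=[N+:6]=[N-:4]`, C2 carries a methyl group and one hydrogen and is doubly bonded to N6, which has the formal plus charge; N4, the end nitrogen, has the formal minus charge. In the alkene `[CH2:9]=[C:5](C)[N+](=O)[O-]`, C5 carries a methyl group and the nitro group, and its double bond runs to C9, a methylene end. One molecule stands on the right, `C[C@H:2]1[CH2:9][C@@:5](C)([N+](=O)[O-])[N:4]=[N:6]1`: a five-membered ring that runs C2, N6, N4, C5, C9 and back to C2, with a double bond between N6 and N4 and no formal charge on either nitrogen. N4 is now bonded to the carbon that bears the nitro group, and C2 to the methylene carbon C9. As drawn, C2 and C5 are both stereocentres, each with a defined configuration.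

Reaction energies are differences between the separate, relaxed molecules of the two sides; the energies are electronic, in the gas phase; the two levels differ in how the energy is computed, not in the structures: the geometries are those of B3LYP-D3(BJ)/def2-SVP. This step's reaction energy reads -35.5 kcal/mol at B3LYP-D3(BJ)/def2-SVP and -41.7 kcal/mol at ωB97M-V/def2-TZVP; that is a shift of -6.2 kcal/mol. In this class, with 719 steps counted, the median shift is -5.9 kcal/mol and eight of ten fall between -7.4 kcal/mol and -4.4 kcal/mol; this step is among those counted and lies inside that span. With a further step of this class in hand, its reaction energy at B3LYP-D3(BJ)/def2-SVP less 5.9 kcal/mol stands for the one at ωB97M-V/def2-TZVP, with a margin of 1.5 kcal/mol, that span's farthest reach from its median; that margin is on the change of level alone. For this step the rule yields -35.5 kcal/mol less 5.9 kcal/mol, that is -41.4 kcal/mol; the calculation at ωB97M-V/def2-TZVP has -41.7 kcal/mol, 0.3 kcal/mol away, inside the margin.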